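In `[H]/N=[CH:1]/C.C=[CH:4][N:6](N)N>>[H]/N=[C:1](/C)[N:6](N)N.C=[CH2:4]`, H1-C4 forms, C1-N6 forms, C1-H1 breaks and N6-C4 breaks. The steps classed with this one are steps that start from two molecules, taken from a public data set and computed anew; they share one pattern of bonds with it: a carbon-hydrogen bond forms, a carbon-nitrogen bond forms, a carbon-hydrogen bond breaks and a carbon-nitrogen bond breaks. In the steps of one class the same bonds change and the same ones share an atom; the members have at most 9 non-hydrogen atoms. One molecule is `[H]/N=[CH:1]/C`, the imine of acetaldehyde, a chain of two carbons and one nitrogen. Its reacting carbon, C1, carries a methyl group, the hydrogen H1 and a double bond to a nitrogen that bears a hydrogen of its own. The other molecule is `C=[CH:4][N:6](N)N`, a vinyl group on a chain of three nitrogens. Its reacting carbon, C4, is the inner carbon of the vinyl group: it carries one hydrogen, a double bond to a terminal methylene and a single bond to N6. N6 is the middle nitrogen of the chain, and each of its two neighbours in the chain is an amino group. Neither molecule carries a formal charge. The reacting atoms are C1, H1, C4 and N6, and at the saddle point they form a ring of four atoms, running C1, H1, C4, N6. The product `[H]/N=[C:1](/C)[N:6](N)N` has the new bond C1-N6: C1 now bears N6 and its two amino groups in place of H1. The product `C=[CH2:4]`, ethene, has the new bond H1-C4: C4 now bears two hydrogens and its methylene partner. Both barriers count from the separated molecules, at B3LYP-D3(BJ)/def2-SVP, with geometries and harmonic frequencies of that level, as ideal gases at 298.15 K and 1 atm each; in this class two molecules meet at the saddle point. A free energy of activation holds more than the electronic barrier: the changes in zero-point energy and thermal enthalpy, and the entropy change times minus the temperature. For this step the calculation gives 73.6 kcal/mol in electronic energy and 84.4 kcal/mol in free energy: its correction is +10.8 kcal/mol. Two molecules become one unit at the saddle point, so free motion turns into vibration: the entropy term alone comes to +13.4 kcal/mol. 60 steps counted for the class: a median correction of +11.3 kcal/mol, four in five between +8.1 kcal/mol and +12.3 kcal/mol; this step's correction lies inside that range. An estimate for a further step of the class: its electronic barrier and 11.3 kcal/mol on top, give or take 3.2 kcal/mol; at least four counted steps in five bear that out. The rule's answer for this step is 84.9 kcal/mol, the calculated barrier 84.4 kcal/mol; they part by 0.5 kcal/mol: inside the margin. This step's electronic barrier is better taken from ωB97M-V/def2-TZVP, which on the same geometries gives 80.9 kcal/mol.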